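The methoxy member: `CO[C:6](C)=[C:3]=O.COC(=O)OC[CH:7]=[O:5]>>COC(=O)OC[C@@H:7]1[C@@:6](C)(OC)[C:3](=O)[O:5]1`

The chloro member: `C[C:6](Cl)=[C:3]=O.COC(=O)OC[CH:7]=[O:5]>>COC(=O)OC[C@@H:7]1[C@@:6](C)(Cl)[C:3](=O)[O:5]1`

The two reactions shown share their class: either one, taken from left to right as drawn, is a [2+2] cycloaddition of a ketene with a carbonyl compound to a beta-lactone.

Same in both: the left-hand side holds two molecules, a ketene and the aldehyde `COC(=O)OC[CH:7]=[O:5]`, which has a methyl carbonate on the carbon next to C7. C7 is the aldehyde carbon and O5 is its oxygen. In the ketene, C3 is the central carbon, doubly bonded to C6 and to its own oxygen, and C6 carries a methyl group and one other group. The right-hand side holds one molecule with a four-membered ring. Its ring atoms are C3, C6, C7 and O5. Two new bonds form, C6-C7 and C3-O5. C6-C3 drops to a single bond, and C7-O5 drops to a single bond, so neither atom pair comes apart and the ring keeps both links.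

The one group that is changed is that other group on C6: methoxy in the methoxy member, chloro in the chloro member. On the left-hand side it sits on the ketene's end carbon C6. On the right-hand side it sits on the ring carbon C6, beside the methyl group. On both sides it stands directly on an atom whose bonds change.

Which member has the lower, that is the more negative, reaction energy is said only for differences above 1.0 kcal/mol; either member's reaction energy is a difference between the separate, relaxed molecules of the two sides: right-hand side less left-hand side; the structures of reactants and products were optimised once, at B3LYP-D3(BJ)/def2-SVP, and both levels use them; the reaction energies compared are electronic ones, for the gas phase.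

At B3LYP-D3(BJ)/def2-SVP the reaction energy of the methoxy member is -43.4 kcal/mol and that of the chloro member -39.3 kcal/mol; the difference comes to 4.1 kcal/mol, and the lower value belongs to the methoxy member.

The reaction energies at ωB97M-V/def2-TZVP are -44.0 kcal/mol (the methoxy member) and -39.9 kcal/mol (the chloro member): the methoxy member is lower in reaction energy by 4.1 kcal/mol.

On paper, the chloro member's reaction forwards and the methoxy member's backwards add up to an exchange, whose energy is the chloro member's reaction energy less the methoxy member's.

Between B3LYP-D3(BJ)/def2-SVP and ωB97M-V/def2-TZVP the shifts in reaction energy are -0.6 kcal/mol for the methoxy member, -0.6 kcal/mol for the chloro member; the difference is +4.1 kcal/mol both times: unchanged to the tenth.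

For this class the count runs over 461 pairs, which draw on 357 reactions: by size, reaction energies shift by 0.8 kcal/mol in the median and differences change by 0.4 kcal/mol; eight in ten differences change by no more than 0.9 kcal/mol; a lower member can be named at B3LYP-D3(BJ)/def2-SVP in 393 pairs: at ωB97M-V/def2-TZVP the same member is lower in 382, the other in none, and the call is too close in 11; that count includes this pair.

Looking ahead to the next pair of this class, estimate the difference at ωB97M-V/def2-TZVP by the one at B3LYP-D3(BJ)/def2-SVP; eight times out of ten the two lie within 0.9 kcal/mol; in 382 of the 393 ranked pairs the lower member stays the same; the 0.4 kcal/mol of a difference compares with 0.8 kcal/mol for a reaction energy on its own: at least double; agreement between the two settings is counted; the accuracy of either level is a separate matter.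

In this pair the difference is the same to the tenth at both settings, within the rule's 0.9 kcal/mol; at B3LYP-D3(BJ)/def2-SVP as at ωB97M-V/def2-TZVP, the lower reaction energy belongs to the methoxy member.

How often such an estimate holds was counted on some computed cases of the class; for further cases it may hold less often.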